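Which bonds have to be made and which lost, between which labelled atoms, in `F[C:4]F.C[C:3](C)=[CH:1]C=O>>C[C:3]1(C)[C:4](F)(F)[C@H:1]1C=O`?

The step drawn here, read from left to right, is an addition of a singlet carbene to an alkene (cyclopropanation).

C4-C3 and C4-C1 are the two bonds to make, and both are new on the product side. C3-C1, drawn as a double bond among the reactants, drops to a single bond. The second bond between these two atoms is gone.

What are the two molecules on the reactant side? One is difluorocarbene, whose carbon is C4. The other is an open-chain unsaturated aldehyde.

What stands on the product side? One molecule stands there, a cyclopropane: a three-membered carbon ring that carries an aldehyde group.

What sits at the reacting atoms? C4 bears two fluorine atoms, C3 bears two methyl groups, and C1 bears one hydrogen and the aldehyde group. In the product, C1 is drawn as a stereocentre with one configuration.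

Geometries, harmonic frequencies and energies are all computed at B3LYP-D3(BJ)/def2-SVP in the gas phase; the class is one in which two molecules become one; each reaction energy is the difference between the separate, relaxed molecules of the two sides: what the product side has, less what the reactant side has.

The electronic reaction energy of this step, -51.3 kcal/mol, becomes -47.3 kcal/mol with zero-point energy: the correction amounts to +4.0 kcal/mol.

Zero-point energy is what vibrations hold even at absolute zero; two molecules end as one, so free motion has turned into further vibrations, and the product side holds more zero-point energy.

Over all 22,029 computed steps in which two molecules become one, whatever their class, none larger than 28 non-hydrogen atoms, the median correction is +4.5 kcal/mol, four in five from +3.4 kcal/mol to +5.6 kcal/mol; for a step whose class is not counted, that gives: electronic reaction energy plus 4.5 kcal/mol, margin 1.1 kcal/mol. That margin comes from the classes counted, most of them cycloadditions, and holds less often outside them.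

Counting this class alone, 134 steps give a median correction of +4.0 kcal/mol, four in five between +3.6 kcal/mol and +4.3 kcal/mol; the step told here stands inside that range.

For a further step of the class: add 4.0 kcal/mol to its electronic reaction energy to obtain the one with zero-point energy; margin 0.4 kcal/mol, that range's farthest reach from its median; both margins are on the correction between the two kinds of energy, neither on the level's own error.

On this step, by the count of molecules alone, -51.3 kcal/mol plus 4.5 kcal/mol gives -46.8 kcal/mol, 0.5 kcal/mol from the computed -47.3 kcal/mol: inside the count's margin of 1.1 kcal/mol.

With the class's median, -51.3 kcal/mol plus 4.0 kcal/mol, the estimate for this step, -47.3 kcal/mol, meets the computed value to the tenth; the nearer estimate is the class's.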